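`c1ccc([N-:7][N+:8]#[CH:2])cc1.O=[N+]([O-])[CH:4]=[CH2:3]>>O=[N+]([O-])[C@@H:4]1[CH:2]=[N:8][N:7](c2ccccc2)[CH2:3]1`

`c1ccc([N-:7][N+:8]#[CH:2])cc1.C[CH:4]=[CH2:3]>>C[C@H:4]1[CH:2]=[N:8][N:7](c2ccccc2)[CH2:3]1`

The two reactions shown share their class: either one, taken from left to right as drawn, is a 1,3-dipolar cycloaddition of a nitrile imine to an alkene.

Same in both members: the left-hand side holds the nitrile imine, with a phenyl ring on N7, N7 joined to N8, and N8 triple-bonded to C2, which carries one hydrogen. As drawn, N7 has a negative formal charge and N8 a positive one. Beside it stands an alkene, C3 double-bonded to C4, with C3 as the methylene end. The right-hand side of each reaction is one molecule, with a ring of five atoms running C4, C2, N8, N7, C3. Two new bonds stand there that the left-hand side lacks: C2-C4 forms and N7-C3 forms. No bond is gone outright. C4-C3 drops to a single bond. C2-N8 is triple on the left-hand side and double on the right-hand side, and the formal charges on N7 and N8 are gone. The one group changed is the group on C4: a nitro group in the nitro member, a methyl group in the methyl member. On both sides it sits directly on C4, an atom whose bonds change; on the right-hand side C4 is a ring carbon bonded to C2 and C3.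

Lower means further towards the negative; at 1.0 kcal/mol or less apart, two reaction energies are too close to call; a reaction energy is, for both members, the difference between the separate, relaxed molecules of the two sides, left-hand side subtracted from right-hand side; neither kind of energy has structures of its own: structures and harmonic frequencies are those of B3LYP-D3(BJ)/def2-SVP; what is compared throughout is the reaction energy at B3LYP-D3(BJ)/def2-SVP in the gas phase; the zero-point-corrected energy of a molecule is its electronic energy together with what its harmonic vibrations hold at absolute zero.

In electronic energy the nitro member shows a reaction energy of -65.0 kcal/mol, the methyl member one of -63.7 kcal/mol; the two differ by 1.3 kcal/mol, with the nitro member the lower.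

The nitro member has a reaction energy of -59.7 kcal/mol in the zero-point-corrected energy, the methyl member one of -58.0 kcal/mol; the difference comes to 1.7 kcal/mol, and the lower value belongs to the nitro member.

The methyl member's reaction energy less the nitro member's equals the energy of an exchange on paper, in which the methyl member's reaction runs forwards and the nitro member's backwards.

The nitro member's reaction energy shifts by +5.3 kcal/mol between electronic energy and the zero-point-corrected energy; the methyl member's shifts by +5.7 kcal/mol; the difference between the two changes by 0.4 kcal/mol, from +1.3 kcal/mol to +1.7 kcal/mol.

Within the class (149 counted pairs from 178 reactions), a reaction energy shifts by 5.7 kcal/mol in the median, a difference by 0.3 kcal/mol (sizes only); eight in ten differences change by 0.5 kcal/mol at most; of 101 pairs with a lower member in electronic energy, that member is still the lower in the zero-point-corrected energy in 97, the other one in none, and the call is too close in 4; that count includes this pair.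

In the case of one more pair from this class, the difference in electronic energy is kept as the estimate in the zero-point-corrected energy, with 0.5 kcal/mol either way covering eight cases out of ten; the ranking is kept in 97 of 101 ranked pairs; for a single reaction energy the median shift is 5.7 kcal/mol, two times the difference's 0.3 kcal/mol or more; whether the harmonic treatment is right in itself, these counts do not say.

Held against that rule, this pair's difference changes by 0.4 kcal/mol, within the rule's 0.5 kcal/mol; and the nitro member keeps the lower reaction energy from electronic energy to the zero-point-corrected energy.

How often such an estimate holds was counted on some computed cases of the class; for further cases it may hold less often.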